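A: In `O(C)c1c([c:7]c(N(C(=O)N2[C@@H](CC(=O)C=C2)c2ccc(cc2)F)C[CH:3]=[CH2:6])c(c1)C)OC>>Cc1c2[c:7]([C@H:3]([CH2:6])CN2C(=O)N2[C@H](c3ccc(F)cc3)CC(C=C2)=O)c(c(c1)OC)OC`, C7 is the ring carbon with the open valence. One ring neighbour of C7 carries a methoxy group, and the other carries a nitrogen. That nitrogen bears the allyl group and a carbonyl group. The carbonyl group joins a second nitrogen, part of a six-membered ring that bears a fluorophenyl group.

B: Which alkene carbon does C7 bond to?

A: C3, the inner one, attached to the methylene on nitrogen. C6 is the terminal methylene. C3-C7 forms, and C6-C3 becomes a single bond. In the product the open valence sits on C6, and C3 carries a hydrogen, C6, C7 and the ring methylene.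

A: As drawn, the step is an attack of an aryl radical on an allyl group that closes a five-membered ring.

B: How long are these two bonds at the transition state?

A: The transition state has C3-C7 measuring 2.25 Å at the transition state, beside C6-C3 at 1.35 Å at the transition state.

B: And on either side of it?

A: The reactant has a C6-C3 separation of 1.32 Å in the path's first minimum. The product has C6-C3 of length 1.48 Å at the path's product end, beside C3-C7 of length 1.51 Å at the path's end.

B: How large is the barrier?

A: For the energies, barriers count from the path's first minimum, as gas-phase electronic energy. Behind energies and structures stands the neural network potential OrbMol v2. This step has a 7.1 kcal/mol barrier. A single starting conformer stands behind the barrier.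

B: And where does the step finish?

A: The calculation puts it at a reaction energy of -28.7 kcal/mol from one end of the path to the other. The potential was fitted to ωB97M-V with def2-TZVPD.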